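The forecaster looked at `C/[CH:7]=[C:1](\C(F)F)[O:5][B:4](C)C.[CH2:6]=[O:2]>>C[C@@H:7]([C:1](C(F)F)=[O:5])[CH2:6][O:2][B:4](C)C` and pictured one ring of six atoms, with C7, C1, O5, B4, O2 and C6 in it. The step drawn here, read from left to right, is an aldol addition of a boron enolate to an aldehyde over a ring of six in which boron passes from the enolate's oxygen to the aldehyde's. Partner A is `C/[CH:7]=[C:1](/[O:5][B:4](C)C)C(F)F`, which bears C1, B4, O5 and C7, and partner B is `[CH2:6]=[O:2]`, which bears O2 and C6. The drawing settles a few things. C7 carries a methyl group and is doubly bonded to C1, C1 carries the difluoromethyl group and O5, and O5 is bonded to B4, which bears two methyl groups. In partner B, C6 and O2 share a double bond. C7-C6 and B4-O2 must form, and O5-B4 must break.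

What could be argued from this alone? The forecaster reasoned that the difluoromethyl group beside C1 would pull electron density from the enolate double bond. That should leave C7 a weaker nucleophile and should raise the barrier somewhat. Formaldehyde was expected to push the other way as the most reactive carbonyl partner. The small methyl groups on boron should offer little resistance. The forecaster argued that boron would draw O2 in and would polarise C6. It also expected that organising the ring would cost free energy, starting from a complex with boron still three-coordinate. The forecaster reasoned that so electrophilic a partner and an exergonic step would give an early transition state. It expected C7-C6 to be still long there. O5-B4 was expected to have only begun to stretch from its enolate length.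

What has to be known first is whether a saddle point exists that joins these two ends. The calculation locates one, with a single imaginary frequency of 63i cm-1. Which motion makes up that mode? Of the stretching of the three forming and breaking bonds in the imaginary mode, C7-C6 makes up 94%.

How far apart, then, do the two carbons stand? The path ends with C7-C6 at 1.54 Å at the product end of the path. The optimised structure has C7-C6 at 2.64 Å at the transition state. The forecast of 2.25 Å for C7-C6 came out 0.39 Å too short.

Next comes the bond that must break. The path opens with O5-B4 at 1.38 Å at the reactant end of the path, and the optimised structure holds O5-B4 at 1.48 Å at the transition state. The forecast of 1.47 Å for O5-B4 came out 0.01 Å too short, which counts as a hit.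

That leaves the link from boron to O2, where the path runs from B4-O2 at 1.66 Å at the transition state to B4-O2 at 1.37 Å at the product end of the path.

Lengths of different bonds are hard to compare, so how far has each bond really come? That question needs a measure. Bond orders are Wiberg bond orders in the IAO basis, at B3LYP-D3(BJ)/def2-SVP. The bond order of C7-C6 at the transition state, 0.13, is smaller than that of B4-O2, 0.58. The ring also shows a C1-O5 bond order of 1.16 at the transition state, a C7-C1 bond order of 1.63 and an O2-C6 bond order of 1.67. Put as progress, C7-C6 has made 14% of its change in bond order, B4-O2 has made 46% of its change in bond order and O5-B4 has made 26% of its change in bond order. On average the three forming and breaking bonds stand at 28% of their change in bond order. Where on the path does that place the saddle point? The blind forecast that the transition state would be early holds: the saddle point is early.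

What remains is the price, and a price has to be counted from somewhere. Barriers are counted from the complex of the two partners; unless something else is named they are given in free energy (low modes after Grimme, 1 atm), in the gas phase, at ωB97M-V/def2-TZVP//B3LYP-D3(BJ)/def2-SVP. Who pays for the change of shape? The electronic distortion energy of partner B at B3LYP-D3(BJ)/def2-SVP in the gas phase, 2.1 kcal/mol, is smaller than that of partner A, 27.1 kcal/mol. Set against this stands an electronic interaction energy of -31.8 kcal/mol between the two distorted partners at the transition state at B3LYP-D3(BJ)/def2-SVP in the gas phase. Which pair of frontier orbitals lies closer? The gap from the HOMO of partner A to the LUMO of partner B at B3LYP-D3(BJ)/def2-SVP, 5.7 eV, is smaller than the gap from the HOMO of partner B to the LUMO of partner A at B3LYP-D3(BJ)/def2-SVP, 7.2 eV.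

How do the two ends of the path compare? They are separated by a -20.2 kcal/mol reaction energy in free energy (low modes after Grimme, 1 atm) between the minima at the two ends of the path at ωB97M-V/def2-TZVP//B3LYP-D3(BJ)/def2-SVP in the gas phase.

One question is still open, the height of the climb itself. The calculation arrives at a barrier in free energy (low modes after Grimme, 1 atm) above the complex of the two partners at ωB97M-V/def2-TZVP//B3LYP-D3(BJ)/def2-SVP in the gas phase that comes to 10.8 kcal/mol. The blind forecast of 14.0 kcal/mol for the barrier in free energy (low modes after Grimme, 1 atm) above the complex of the two partners at ωB97M-V/def2-TZVP//B3LYP-D3(BJ)/def2-SVP in the gas phase came out 3.2 kcal/mol too high.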